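`C/[CH:1]=[CH:6]/Cl.Fc1c(F)c(F)c([C:2](=[O:8])[O:3][OH:9])c(F)c1F`

Let's start at the board with what the drawing gives us. In the smaller molecule C1 and C6 share a double bond; C1 carries a methyl group and C6 carries a chlorine. In the larger molecule C2 is double-bonded to O8 and single-bonded to O3, O3 is joined to O9, and O9 carries H9. C2 also sits on a benzene ring that bears five fluorines.

Here is the step: `C/[CH:1]=[CH:6]/Cl.Fc1c(F)c(F)c([C:2](=[O:8])[O:3][OH:9])c(F)c1F>>C[C@H:1]1[C@H:6](Cl)[O:9]1.Fc1c(F)c(F)c([C:2]([OH:8])=[O:3])c(F)c1F`.

The step drawn here, read from left to right, is an epoxidation of an alkene by a peracid (the Prilezhaev reaction).

Reading across, we see O9 form bonds to both C1 and C6. O9-O3 and O9-H9 break, and H9 lands on O8 in the new H9-O8 bond.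

The forecaster reasoned that the chlorine on C6 would draw electron density out of the double bond and make it a poorer nucleophile. The methyl on C1 should push back a little and still fall short. The forecaster thought the perfluorinated ring would make O9 more electrophilic and lower the barrier. The forecaster judged that the two effects would partly offset each other. For the reaction energy, one would expect a weak oxygen-oxygen bond and a carbon-carbon pi bond to be traded for two carbon-oxygen bonds in a three-membered ring. The forecaster reasoned that this trade would be exothermic. The chlorine on the ring carbon should weaken the new bonding slightly and leave the reaction a little less exothermic.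

Now we need a height, and a convention to go with it. The setting, unless another is named: electronic energy, ωB97M-V/def2-TZVP//B3LYP-D3(BJ)/def2-SVP, the gas phase, with a barrier measured from the separated molecules.

For the saddle point we find a barrier of 22.1 kcal/mol at ωB97M-V/def2-TZVP//B3LYP-D3(BJ)/def2-SVP in the gas phase, in electronic energy, above the separated molecules.

The blind forecast of 17.0 kcal/mol for the barrier in electronic energy above the separated molecules at ωB97M-V/def2-TZVP//B3LYP-D3(BJ)/def2-SVP in the gas phase proved 5.1 kcal/mol too low.

Now let's ask where we start counting. The partners also form a complex, and from that minimum we have a barrier of 26.1 kcal/mol at ωB97M-V/def2-TZVP//B3LYP-D3(BJ)/def2-SVP in the gas phase, in electronic energy, above the complex of the two partners.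

We can set the two zeros side by side at the method of the geometries as well. Counted from the complex of the two partners the barrier in electronic energy at B3LYP-D3(BJ)/def2-SVP in the gas phase is 5.9 kcal/mol higher than counted from the separated molecules. Keep basis-set superposition in mind: with a double-zeta basis, partners that sit close use each other's basis functions, so the complex and the saddle point both come out a few kcal/mol too low relative to the separated molecules.

Next we freeze the structures and change only the method. One set of structures, the saddle point and the minima on both sides as optimised at B3LYP-D3(BJ)/def2-SVP, gives a barrier in electronic energy above the separated molecules in the gas phase of 10.7 kcal/mol at B3LYP-D3(BJ)/def2-SVP, 14.3 kcal/mol at B3LYP/6-31G(d), 18.9 kcal/mol at ωB97X-D/6-311+G(d,p), 21.0 kcal/mol at ωB97X-D/def2-SVP and 22.1 kcal/mol at ωB97M-V/def2-TZVP.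

Let's take those methods one at a time: with B3LYP-D3(BJ)/def2-SVP as the reference, B3LYP/6-31G(d)//B3LYP-D3(BJ)/def2-SVP gives a barrier, counted from the separated molecules, that is 3.6 kcal/mol higher, in electronic energy in the gas phase.

For the next one, with B3LYP-D3(BJ)/def2-SVP as the reference, ωB97X-D/6-311+G(d,p)//B3LYP-D3(BJ)/def2-SVP gives a barrier, counted from the separated molecules, that is 8.2 kcal/mol higher, in electronic energy in the gas phase.

And for the third, with B3LYP-D3(BJ)/def2-SVP as the reference, ωB97X-D/def2-SVP//B3LYP-D3(BJ)/def2-SVP gives a barrier, counted from the separated molecules, that is 10.3 kcal/mol higher, in electronic energy in the gas phase.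

Last, we wrap the molecules in a continuum. The barrier, counted from the separated molecules, falls by 1.9 kcal/mol on the way from the gas phase into a conductor-like polarizable continuum model of acetonitrile, at B3LYP-D3(BJ)/def2-SVP, in electronic energy.

With the second model, the barrier, counted from the separated molecules, falls by 1.2 kcal/mol on the way from the gas phase into the SMD (solvation model based on density) continuum model of acetonitrile, at B3LYP-D3(BJ)/def2-SVP, in electronic energy.

We then change the surroundings: the barrier, counted from the separated molecules, moves by 0.9 kcal/mol on the way from the gas phase into a conductor-like polarizable continuum model of toluene, at B3LYP-D3(BJ)/def2-SVP, in electronic energy: the two values count as about the same.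

With the second model here, the barrier, counted from the separated molecules, moves by 0.4 kcal/mol on the way from the gas phase into the SMD (solvation model based on density) continuum model of toluene, at B3LYP-D3(BJ)/def2-SVP, in electronic energy: the two values count as about the same.

So where does the step lead?

The path closes with a reaction energy of -60.3 kcal/mol at B3LYP-D3(BJ)/def2-SVP in the gas phase, in electronic energy, between the minima at the two ends of the path.

It also shows a reaction energy of -59.5 kcal/mol at ωB97M-V/def2-TZVP//B3LYP-D3(BJ)/def2-SVP in the gas phase, in electronic energy, between the minima at the two ends of the path.

The calculation adds a reaction energy of -53.1 kcal/mol at ωB97M-V/def2-TZVP//B3LYP-D3(BJ)/def2-SVP in the gas phase, in electronic energy, between the separate, relaxed molecules of the two sides.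

The blind forecast of -47.0 kcal/mol for the reaction energy in electronic energy between the separate, relaxed molecules of the two sides at ωB97M-V/def2-TZVP//B3LYP-D3(BJ)/def2-SVP in the gas phase proved 6.1 kcal/mol too high.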